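`CC[S@@:7]([CH2:4][CH:2]=[CH2:5])=[O:8]`

Note to self, straight from the drawing: S7 carries an ethyl group, O8 and an allyl chain bound through the methylene C4, while C2 is the inner alkene carbon with one hydrogen and C5 is the terminal methylene. The step as drawn: `CC[S@@:7]([CH2:4][CH:2]=[CH2:5])=[O:8]>>CC[S:7][O:8][CH2:5][CH:2]=[CH2:4]`. The step drawn here, read from left to right, is a [2,3]-sigmatropic rearrangement of an allylic sulfoxide or selenoxide (the Mislow-Evans type). The left side is allyl ethyl sulfoxide, with S7 a stereocentre as drawn and O8 doubly bound to it. The right side is an allyl sulfenate ester: an ethyl group on divalent S7, then O8, then the allyl chain, now joined through C5. New on the product side is C5-O8; gone is C4-S7. C2-C4 rises to a double bond, C5-C2 drops to a single bond, and S7-O8 drops to a single bond. C4 is the terminal methylene on the right. S7 bears no stereo mark in the product. A reaction energy is the difference between the reactant and the product, each at its lowest located minimum; both levels are run on one set of geometries, from B3LYP-D3(BJ)/def2-SVP; electronic energies in the gas phase are used throughout. From B3LYP-D3(BJ)/def2-SVP to B3LYP-D3(BJ)/def2-TZVP this step's reaction energy goes from -9.0 kcal/mol to 3.2 kcal/mol; that is a shift of +12.2 kcal/mol; the two levels give the reaction energy opposite signs. Among the 139 steps counted for this class, the median shift is +11.6 kcal/mol and eight of ten fall between +6.5 kcal/mol and +13.0 kcal/mol; this step is among those counted and lies inside that span. Given a further step of the class, the estimate of the reaction energy at B3LYP-D3(BJ)/def2-TZVP is the value at B3LYP-D3(BJ)/def2-SVP plus 11.6 kcal/mol; 5.1 kcal/mol is the margin, as far as that span reaches from the median; the margin is on the shift between the two levels alone, not on how accurate either level is. This step by the rule: -9.0 kcal/mol plus 11.6 kcal/mol comes to 2.6 kcal/mol; the calculation at B3LYP-D3(BJ)/def2-TZVP has 3.2 kcal/mol; the two values lie 0.6 kcal/mol apart, inside the margin.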